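What the forecaster had to work from was the drawing and the list of bonds that change; it had no energy, no length and no charge from the calculation. The reaction as drawn is `CC(C)(c1ccoc1)[C:8]#[CH:2].C[BH:5]C>>CC(C)(c1ccoc1)/[CH:8]=[CH:2]/[B:5](C)C`. As drawn, from left to right, this step is a hydroboration of an alkyne by a free monomeric borane, boron and hydrogen adding to one side over four centres. Partner A is `[CH:2]#[C:8]C(C)(C)c1ccoc1`, which bears C2 and C8, and partner B is `C[BH:5]C`, which bears B5 and H5.

A chemist reading the drawing starts with the triple bond, which lies between C2 and C8. C2 is the alkyne end that carries a hydrogen. C8 is the other alkyne carbon, and it is joined to a quaternary carbon that holds two methyl groups and the furan ring. The furan ring stands apart from the atoms that react. B5 carries two methyl groups and H5. The job on this drawing is plain: C2-B5 forms, C8-H5 forms and B5-H5 breaks.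

The forecaster assumed a single step from the complex of the two partners to the product. The forecaster reasoned that the empty orbital on boron would engage the pi bond of the alkyne. It thought of boron as the electrophile and of the alkyne as the nucleophile. The forecaster concluded that the transition state should be early. It pictured a carbon-boron bond that would form ahead of the carbon-hydrogen bond, with the hydrogen still mostly on boron. The forecaster expected the forming bond to boron to be longer than in the product but within bonding distance. The forecaster expected the forming bond from C8 to hydrogen to be still long, and it thought the bond from boron to hydrogen would be only partly stretched. The forecaster judged that the structure at the top should look nearer to the complex than to the product. For the height of the climb, boron would already sit close to the triple bond in the complex. The forecaster argued that the methyl groups on boron should donate into the empty orbital and make this borane less reactive than the parent borane. It reasoned that the quaternary carbon beside C8 should make the approach harder as well. Both effects were expected to push the barrier up.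

Now to the calculation, starting with the frontier orbitals of the two separate molecules. The calculation places the HOMO of partner A at -6.3 eV at B3LYP-D3(BJ)/def2-SVP and the LUMO of partner A at 0.2 eV at B3LYP-D3(BJ)/def2-SVP. Partner B comes in with the HOMO of partner B at -8.3 eV at B3LYP-D3(BJ)/def2-SVP and the LUMO of partner B at -0.7 eV at B3LYP-D3(BJ)/def2-SVP. Across the two partners, the gap from the HOMO of partner A to the LUMO of partner B at B3LYP-D3(BJ)/def2-SVP, 5.6 eV, is smaller than the gap from the HOMO of partner B to the LUMO of partner A at B3LYP-D3(BJ)/def2-SVP, 8.5 eV.

Turning to what the step costs, energies are given in electronic energy at ωB97M-V/def2-TZVP//B3LYP-D3(BJ)/def2-SVP in the gas phase, unless something else is named, and a barrier is counted from the complex of the two partners. Both partners have to change shape to reach the top of the climb, and the electronic distortion energy of partner B at B3LYP-D3(BJ)/def2-SVP in the gas phase, 18.5 kcal/mol, is larger than that of partner A, 6.2 kcal/mol. Set against this cost stands an electronic interaction energy of -26.0 kcal/mol between the two distorted partners at the transition state at B3LYP-D3(BJ)/def2-SVP in the gas phase. For the step as a whole the calculation gives a reaction energy of -46.4 kcal/mol in electronic energy between the minima at the two ends of the path at ωB97M-V/def2-TZVP//B3LYP-D3(BJ)/def2-SVP in the gas phase.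

That brings us to the height of the climb, the number any bench chemist asks for. In the calculation, keeping the structures of the saddle point and of the minima on both sides as B3LYP-D3(BJ)/def2-SVP gave them, the barrier in electronic energy above the complex of the two partners in the gas phase is 4.1 kcal/mol at B3LYP-D3(BJ)/def2-SVP, 4.8 kcal/mol at B3LYP-D3(BJ)/6-31G(d), 0.2 kcal/mol at PBE0-D3(BJ)/def2-TZVP, 5.5 kcal/mol at ωB97X-D/def2-TZVP and 4.5 kcal/mol at ωB97M-V/def2-TZVP. The blind forecast of 10.0 kcal/mol for the barrier in electronic energy above the complex of the two partners at ωB97M-V/def2-TZVP//B3LYP-D3(BJ)/def2-SVP in the gas phase came out 5.5 kcal/mol too high.

Then the geometry at the top of the climb, one bond at a time. Take the new bond to boron: the optimised structures have C2-B5 at 1.56 Å at the product end of the path and C2-B5 at 1.80 Å at the transition state. The forecast of 1.78 Å for C2-B5 came out 0.02 Å too short, which counts as a hit. The new bond to hydrogen comes out with C8-H5 at 1.10 Å at the product end of the path and C8-H5 at 1.92 Å at the transition state. The forecast of 1.65 Å for C8-H5 came out 0.27 Å too short. The bond that has to break stands at B5-H5 at 1.21 Å at the reactant end of the path and B5-H5 at 1.24 Å at the transition state.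

For the state of the bonds themselves, bond orders are Wiberg bond orders in the IAO basis and charges are IAO charges, at B3LYP-D3(BJ)/def2-SVP. The optimised structure shows a bond order of 0.52 for C2-B5 at the transition state, a bond order of 0.09 for C8-H5 and a bond order of 0.80 for B5-H5. For the two alkyne carbons the figure is a bond order of 2.33 for C2-C8. What a chemist wants from these figures is the share of each change already done. As a share of the whole change, C2-B5 stands at 47% of its change in bond order. On the same count, C8-H5 stands at 10% of its change in bond order, and B5-H5 stands at 17% of its change in bond order. At the transition state, C8-H5 is less advanced than C2-B5, and at the transition state, C2-B5 is further along than B5-H5. The same structure has a synchronicity of 0.55 at the transition state. On average the three forming and breaking bonds stand at 25% of their change in bond order at the transition state. The blind forecast that the transition state would be early holds: the transition state is early.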